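Take the drawing: `[CH2:3]=[CH:4]COc1c(cc(c[c:7]1)Br)NC(=O)c1ccc(cc1)CNc1ccncc1>>c1cnccc1NCc1ccc(cc1)C(=O)Nc1c2OC[C@@H:4]([c:7]2cc(Br)c1)[CH2:3]`. C7 is a ring carbon that carries no hydrogen and has an open valence. What sits beside it? On one side stands a ring carbon with a hydrogen, and the bromine sits on the ring carbon beyond that neighbour. On the other side stands the ring carbon bearing the ether oxygen, and the amide nitrogen sits on the ring carbon beyond that one. The oxygen is joined to a methylene group, the methylene group to C4, and C4 is double-bonded to the terminal C3.

What has to change? One new bond, C4-C7, closes the ring, and no bond breaks. C3-C4 turns into a single bond, and in the product the open valence stands on C3, outside the new ring. The step is a closure of a five-membered ring by an aryl radical on an allyl group.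

Two questions are open. How far apart are C4 and C7 at the transition state? And what does C3-C4 look like there? In the calculation you find a C4-C7 distance of 2.30 Å in the transition state, beside C3-C4 of length 1.34 Å in the transition structure. What do you set those lengths against? The reactant has C3-C4 measuring 1.32 Å at the path's start. The other side of the arrow has C3-C4 of length 1.48 Å at the path's end, with a C4-C7 separation of 1.52 Å at the product end.

Now the energies. Here, gas-phase free energy (298 K, 1 atm, Grimme's treatment of low modes) is meant, measured from the minimum at the start of the path. The neural network potential OrbMol v2 produced both energies and geometries. How high is the step, then? The calculation finds a barrier that comes to 2.9 kcal/mol. And where does the step finish? Next comes a -33.0 kcal/mol reaction energy between the minima at either end. The barrier is that of a single initial conformer. The potential aims to copy ωB97M-V/def2-TZVPD.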